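`C[N:3]([CH:9]=[O:1])[SiH:6](C)C>>C/[N:3]=[CH:9]/[O:1][SiH:6](C)C`

`C[N:3]([C:9](c1cccc(C#N)c1)=[O:1])[SiH:6](C)C>>C/[N:3]=[C:9](\c1cccc(C#N)c1)[O:1][SiH:6](C)C`

Each of the two reactions drawn here, read from left to right, is a 1,3-shift of a silyl group from nitrogen to oxygen.

Both reactions start from the same core: a carbonyl carbon, C9, double-bonded to O1 and single-bonded to N3. N3 carries a methyl group and a dimethylsilyl group, whose silicon, Si6, holds two methyl groups and one hydrogen. Si6 and O1 are linked through N3 and C9. In both reactions Si6-O1 forms and Si6-N3 breaks. In the same step N3-C9 rises to a double bond and C9-O1 drops to a single bond. The methyl group on N3 and the groups on Si6 stay in place.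

The one group that is changed stands on C9. In the hydrogen member, C9 bears a hydrogen atom, and the starting molecule is a formamide. In the 3-cyanophenyl member, C9 bears a benzene ring, and the starting molecule is a benzamide. That ring carries a cyano group meta to the ring carbon bonded to C9. The changed group is therefore attached directly to the carbon between N3 and O1. C9 keeps both of these neighbours, and both are atoms that exchange the silicon. The cyano group lies out on the ring, away from the reacting atoms.

Each product has N3, still bearing its methyl group, double-bonded to C9, and O1 now carrying the dimethylsilyl group. The group on C9 is the one it started with.

At 1.0 kcal/mol or less a gap counts as too close to call; the zero of both barriers is the reactant at its lowest located minimum; no structure is optimised anew in the solvent model: the geometries are the gas-phase ones; every barrier below is an electronic energy at B3LYP-D3(BJ)/def2-SVP.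

In the gas phase the calculation gives 20.0 kcal/mol for the hydrogen member and 15.0 kcal/mol for the 3-cyanophenyl member: the 3-cyanophenyl member has the lower barrier, by 5.0 kcal/mol.

In a conductor-like polarizable continuum model of toluene the barrier is 19.9 kcal/mol for the hydrogen member and 15.4 kcal/mol for the 3-cyanophenyl member, a gap of 4.5 kcal/mol with the 3-cyanophenyl member as the lower.

Going from the gas phase to the conductor-like model of toluene, the barrier of the hydrogen member moves by -0.1 kcal/mol, that of the 3-cyanophenyl member by +0.4 kcal/mol; the 3-cyanophenyl member's barrier less the hydrogen member's makes a gap of -5.0 kcal/mol before the change and of -4.5 kcal/mol after, a move of 0.5 kcal/mol.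

Across 244 counted pairs of 171 reactions in this class, the sizes of the moves have these medians: 0.4 kcal/mol for a barrier, 0.1 kcal/mol for a gap; for eight of ten gaps the move is 0.3 kcal/mol or less; counted over the 162 pairs whose gap is called in the gas phase: the same order in the conductor-like model of toluene in 155, the other order in none, too close to call in 7; the count takes in this pair too.

If a further pair of this class is in question, take the gap in the gas phase as the estimate of the gap in the conductor-like model of toluene, usually to within 0.3 kcal/mol; a barrier by itself moves by 0.4 kcal/mol in the median, at least twice as far as a gap (0.1 kcal/mol); these numbers are on the change of medium alone, not on how true the continuum model is.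

The gap of this pair moves by 0.5 kcal/mol, which lies beyond the 0.3 kcal/mol that covers eight cases of ten; and the order stands: the lower barrier is the 3-cyanophenyl member's in the gas phase and in the conductor-like model of toluene.

How often such an estimate holds was counted on some computed cases of the class; for further cases it may hold less often.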